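Which bonds have to be made and broken when these two molecules react, `[CH2:2]=[S+:9][O-:8].O=[N+]([O-])c1ccc([C:1]#[CH:5])cc1>>O=[N+]([O-])c1ccc([C:1]2=[CH:5][CH2:2][S:9][O:8]2)cc1`, and what should I allow for on the barrier of a step like this?

Two bonds have to be made: C2-C5 and O8-C1. The step drawn here, read from left to right, is a 1,3-dipolar cycloaddition of a sulfine (a thiocarbonyl oxide) to an alkyne. Take the left-hand molecule. It is a chain of three heavy atoms, C2, S9 and O8. C2 is a methylene end with two hydrogens, doubly bonded to S9. S9 carries the formal positive charge and is singly bonded to O8, which carries the formal negative charge. The ends of that chain are C2 and O8, and each of them takes up one of the new bonds. The second molecule is a terminal alkyne. C5 bears one hydrogen beside its triple bond to C1. C1 bears a benzene ring, and that ring carries a nitro group in the para position, opposite C1. Now read the pairing from the labels: the hydrogen-bearing alkyne carbon C5 meets the methylene carbon C2, and the aryl-bearing alkyne carbon C1 meets the oxygen O8. No drawn bond breaks outright. C2-S9 drops to a single bond, and C5-C1 drops to a double bond. S9-O8 is drawn as a single bond on both sides. At the saddle point the reacting atoms form a ring of five atoms. The product holds a new ring of five members, closed by C2-C5 and O8-C1: C1 now bears the aryl group and O8, C5 bears its hydrogen and C2, C2 keeps its two hydrogens beside S9, and the formal charges on S9 and O8 are gone.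

Gas phase, electronic energies, barriers from the separated molecules; the geometries come from B3LYP-D3(BJ)/def2-SVP. This step's barrier reads 14.9 kcal/mol at B3LYP/def2-SVP and 9.0 kcal/mol at B3LYP-D3(BJ)/def2-SVP, a move by -5.9 kcal/mol. Over 511 steps of the class, computed alike, that change has a median of -8.9 kcal/mol; its middle eight tenths run from -10.6 kcal/mol to -6.8 kcal/mol: this step lies over the upper end of that span. Add the class's median to a barrier at B3LYP/def2-SVP: in eight of ten or more of these steps the sum lay within 2.1 kcal/mol of the barrier at B3LYP-D3(BJ)/def2-SVP; on a next step of the class allow for as much. Held against this step: the sum, 6.0 kcal/mol, lies 3.0 kcal/mol from the barrier at B3LYP-D3(BJ)/def2-SVP, 9.0 kcal/mol: outside the allowance. On the same geometries the more reliable ωB97M-V/def2-TZVP gives this step a barrier of 20.1 kcal/mol.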